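The question is which bonds change between which atoms in the step `COC(=O)[N:8]=[N+:3]=[N-:4].COC[CH:2]=[CH2:5]>>COC[C@@H:2]1[N:4]=[N:3][N:8](C(=O)OC)[CH2:5]1`, and where the computed barrier of this step stands in its class. The azide carries a methoxycarbonyl group on N8, and N8 is one end of a chain of three nitrogens, N8, N3 and N4, drawn with a formal positive charge on N3 and a formal negative charge on N4. The alkene has a methoxymethyl group and one hydrogen on C2, and C5 is its unsubstituted methylene end. The step drawn here, read from left to right, is a 1,3-dipolar cycloaddition of an azide to an alkene. Two bonds form: N8-C5 joins the nitrogen bearing the ester group to the methylene end, and N4-C2 joins the terminal nitrogen to the carbon bearing the methoxymethyl group. N8-N3 drops to a single bond, and C5-C2 drops to a single bond. The product is a neutral ring of five atoms, C2, N4, N3, N8 and C5, drawn with a double bond between N3 and N4. C2 is drawn as a stereocentre. Every structure stays as optimised in the gas phase; a solvent model changes the energy alone; barriers are heights above the separated molecules; barriers are told in electronic energy, at B3LYP-D3(BJ)/def2-SVP. For this step the calculation gives a barrier of 14.1 kcal/mol in a conductor-like polarizable continuum model of acetonitrile and of 12.4 kcal/mol in the SMD (solvation model based on density) continuum model of acetonitrile; the shift with the change of model is -1.7 kcal/mol. Taking the 647 counted steps of the class together, the median of the shifts is -1.4 kcal/mol, and -1.7 kcal/mol to -1.0 kcal/mol is the span of eight in ten; this step, itself counted, lies at the lower edge of that span. If a further step of this class is in question, its barrier in the conductor-like model of acetonitrile less 1.4 kcal/mol stands for the one in the SMD model of acetonitrile, the margin being 0.4 kcal/mol (so far does the span reach from its median); the margin is on the shift alone, not on how true either model is. Taking this step as the case, 14.1 kcal/mol less 1.4 kcal/mol is 12.7 kcal/mol; the calculation in the SMD model of acetonitrile gives 12.4 kcal/mol, so that 0.3 kcal/mol lies between the two, inside the margin; with nothing taken off the gap would be 1.7 kcal/mol. On the same geometries the more reliable ωB97M-V/def2-TZVP puts this step's gas-phase barrier 7.1 kcal/mol higher than B3LYP-D3(BJ)/def2-SVP does.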